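I start with the drawing: `FC(F)(F)C[C:2]#[CH:6].C[B:3](Cl)[Cl:8]>>C[B:3](Cl)/[CH:6]=[C:2](/CC(F)(F)F)[Cl:8]`. On the left, C6 is the end of the alkyne and carries one hydrogen. C2 is the inner alkyne carbon. It carries a methylene group, and that group leads on to the trifluoromethyl group. B3 carries a methyl group and two chlorines, and Cl8 is one of those two. On the right, B3 keeps its methyl group and the other chlorine, and it is bonded to C6. Cl8 is bonded to C2.

As drawn, from left to right, this step is a haloboration of an alkyne, boron and the halogen adding to one side over four centres.

I write down the bonds. C6-B3 forms. C2-Cl8 forms. B3-Cl8 breaks. The link between C6 and C2 is triple on the left and double on the right.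

Now the saddle point. I fix where its geometry comes from: the saddle point and the minima on both sides were optimised at B3LYP-D3(BJ)/def2-SVP, in the gas phase. Every other level here is a single point on those geometries. Three questions stand open. What does each other level do to the barrier? How high is the barrier at each level? What becomes of the reaction energy? Before any energy, I settle the convention: unless the sentence names something else, read every energy as electronic energy at B3LYP-D3(BJ)/def2-SVP in the gas phase and every barrier as measured from the separated molecules.

I begin with the level that keeps the basis set. Set against B3LYP-D3(BJ)/def2-SVP, B3LYP/def2-SVP//B3LYP-D3(BJ)/def2-SVP raises the barrier, counted from the separated molecules, by 6.7 kcal/mol; both barriers are in electronic energy in the gas phase.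

Next I leave that basis set behind. Set against B3LYP-D3(BJ)/def2-SVP, M06-2X/6-31G(d)//B3LYP-D3(BJ)/def2-SVP raises the barrier, counted from the separated molecules, by 2.6 kcal/mol; both barriers are in electronic energy in the gas phase.

I have the shifts. Now the heights themselves, in the same order. Keeping the structures of the saddle point and of the minima on both sides as B3LYP-D3(BJ)/def2-SVP gave them, the barrier in electronic energy above the separated molecules in the gas phase is 14.9 kcal/mol at B3LYP-D3(BJ)/def2-SVP, 21.6 kcal/mol at B3LYP/def2-SVP and 17.5 kcal/mol at M06-2X/6-31G(d).

One question is left: the reaction energy, taken in the same order. The calculation closes the step with a reaction energy of -20.1 kcal/mol at B3LYP-D3(BJ)/def2-SVP in the gas phase, in electronic energy, between the separate, relaxed molecules of the two sides. Beside it I write down a reaction energy of -14.1 kcal/mol at B3LYP/def2-SVP//B3LYP-D3(BJ)/def2-SVP in the gas phase, in electronic energy, between the separate, relaxed molecules of the two sides. Then comes a reaction energy of -19.0 kcal/mol at M06-2X/6-31G(d)//B3LYP-D3(BJ)/def2-SVP in the gas phase, in electronic energy, between the separate, relaxed molecules of the two sides.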